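`[BH3-:9][NH3+:4].N#CC[N:1]=[CH2:5]>>[BH2:9][NH2:4].N#CC[NH:1][CH3:5]`

`[BH3-:9][NH3+:4].FC(F)(F)c1ccc([N:1]=[CH2:5])cc1>>[BH2:9][NH2:4].FC(F)(F)c1ccc([NH:1][CH3:5])cc1`

One class holds both reactions shown: taken from left to right as drawn, either one is a transfer of two hydrogens from an amine borane to an imine.

The one change between the two structures is the group on N1: a cyanomethyl group in the cyanomethyl member, a 4-(trifluoromethyl)phenyl group in the 4-(trifluoromethyl)phenyl member. On the left-hand side of each reaction stand the amine borane, with three hydrogens on B9, three on N4 and formal charges on both atoms, and the imine, whose N1 is double-bonded to the methylene carbon C5. On the right-hand side stand a neutral molecule of B9 and N4 with two hydrogens on each atom, and an amine in which C5 is a methyl carbon. The new bonds are H4-N1 and H9-C5. The bonds that are gone are H4-N4 and B9-H9. C5-N1, double on the left-hand side, is single on the right-hand side. On both sides the changed group stands directly on N1, an atom whose bonds change. In the cyanomethyl member a methylene carbon is bonded to N1 and carries the cyano group, whose carbon stands two bonds from N1. In the 4-(trifluoromethyl)phenyl member a ring carbon is bonded to N1, and the trifluoromethyl group stands on the opposite carbon of the six-membered ring.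

Structures are not part of the comparison: reactants and products are those optimised at B3LYP-D3(BJ)/def2-SVP for both levels; neither the kind of energy nor the medium changes: each number is an electronic reaction energy in the gas phase; both reaction energies are defined alike: the difference between the separate, relaxed molecules of the two sides, with the left-hand side subtracted; lower means more negative or less positive, and a lower member is named only where the two differ by more than 1.0 kcal/mol. For the reaction energy at B3LYP/def2-SVP the calculation returns -35.0 kcal/mol for the cyanomethyl member and -37.5 kcal/mol for the 4-(trifluoromethyl)phenyl member, so that the 4-(trifluoromethyl)phenyl member lies 2.5 kcal/mol lower. The cyanomethyl member has a reaction energy of -35.3 kcal/mol at B3LYP-D3(BJ)/def2-SVP, the 4-(trifluoromethyl)phenyl member one of -37.5 kcal/mol: a difference of 2.2 kcal/mol, and the 4-(trifluoromethyl)phenyl member lies lower. The 4-(trifluoromethyl)phenyl member's reaction energy less the cyanomethyl member's equals the energy of an exchange on paper, in which the 4-(trifluoromethyl)phenyl member's reaction runs forwards and the cyanomethyl member's backwards. The shifts from B3LYP/def2-SVP to B3LYP-D3(BJ)/def2-SVP are -0.3 kcal/mol (the cyanomethyl member) and 0.0 kcal/mol (the 4-(trifluoromethyl)phenyl member); the difference reads -2.5 kcal/mol at B3LYP/def2-SVP and -2.2 kcal/mol at B3LYP-D3(BJ)/def2-SVP and so changes by 0.3 kcal/mol. In this class, where 152 pairs of 126 reactions are counted, 0.2 kcal/mol is the median size of a difference's change, 0.3 kcal/mol that of a reaction energy's shift; in eight pairs out of ten the change is 0.7 kcal/mol or less; 98 pairs can be ranked at B3LYP/def2-SVP, and at B3LYP-D3(BJ)/def2-SVP the ranking is unchanged in 90, reversed in none and lost, as too close, in 8; this pair is one of the pairs counted for the class. For one more pair from the class, the difference at B3LYP-D3(BJ)/def2-SVP can be put equal to the one at B3LYP/def2-SVP, a rule that is off by 0.7 kcal/mol or less eight times out of ten; in 90 of the 98 ranked pairs the lower member stays the same; single reaction energies are shifted more, but less than twice as much: 0.3 kcal/mol against 0.2 kcal/mol in the median; the accuracy of either level is not what these counts test. For this pair the rule is off by 0.3 kcal/mol, a miss within the 0.7 kcal/mol that covers eight pairs in ten; the 4-(trifluoromethyl)phenyl member stays the lower member, at B3LYP/def2-SVP and at B3LYP-D3(BJ)/def2-SVP.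

How often such an estimate holds was counted on some computed cases of the class; for further cases it may hold less often.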